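`C/[N:5]=[C:1](\c1ccc([N+](=O)[O-])cc1)[N:2]=[N+:6]=[N-:7]`

As drawn, C1 is bonded to three groups: an aryl ring with a nitro group para to C1, the imine nitrogen N5, which carries a methyl group, and the azide chain, which runs from N2 through N6 to the terminal N7. N6 bears a formal positive charge and N7 a formal negative charge. The step reads `C/[N:5]=[C:1](\c1ccc([N+](=O)[O-])cc1)[N:2]=[N+:6]=[N-:7]>>C[n:5]1[c:1](-c2ccc([N+](=O)[O-])cc2)[n:2][n:6][n:7]1`. As drawn, from left to right, this step is an azide-tetrazole ring closure. The reactant holds one ring, and the product holds two: the aryl ring and a new five-membered ring of four nitrogens and one carbon. In that new ring, the methyl group stands on a nitrogen and the aryl ring on the carbon. N5-N7 is the new bond that closes the ring. In the same step, C1-N2 gains double-bond character, and N5-C1 and N2-N6 each drop to a single bond. The nitro group and the methyl group keep their bonds as drawn.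

The saddle point of this step and the minima on both sides were optimised at B3LYP-D3(BJ)/def2-SVP, and every other level here is a single point on those geometries. How high is the barrier at each level? How far does the number differ from one level to another? What does the reaction energy come to at each of them?

The level is B3LYP-D3(BJ)/def2-SVP in the gas phase and the energies are given in electronic energy, unless something else is named; a barrier is counted from the reactant at its lowest located minimum. Starting with the shifts for this saddle point, in electronic energy in the gas phase, the change from B3LYP-D3(BJ)/def2-SVP to B3LYP/6-31G(d)//B3LYP-D3(BJ)/def2-SVP moves the barrier, counted from the reactant at its lowest located minimum, by 0.9 kcal/mol, which counts as about the same. Turning to the second single-point level, in electronic energy in the gas phase, the change from B3LYP-D3(BJ)/def2-SVP to M06-2X/def2-TZVP//B3LYP-D3(BJ)/def2-SVP raises the barrier, counted from the reactant at its lowest located minimum, by 3.7 kcal/mol. With the shifts told, the barriers themselves come next. On the geometries optimised at B3LYP-D3(BJ)/def2-SVP, the saddle point's and those of the minima on both sides, the barrier in electronic energy above the reactant at its lowest located minimum in the gas phase comes to 13.2 kcal/mol at B3LYP-D3(BJ)/def2-SVP, 12.3 kcal/mol at B3LYP/6-31G(d) and 16.9 kcal/mol at M06-2X/def2-TZVP.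

The open chain and the closed ring can also be set directly against each other. Between these two sides, the calculation finds a reaction energy of -17.6 kcal/mol in electronic energy between the separate, relaxed molecules of the two sides at B3LYP-D3(BJ)/def2-SVP in the gas phase. Next comes a reaction energy of -20.1 kcal/mol in electronic energy between the separate, relaxed molecules of the two sides at B3LYP/6-31G(d)//B3LYP-D3(BJ)/def2-SVP in the gas phase. Then comes a reaction energy of -20.2 kcal/mol in electronic energy between the separate, relaxed molecules of the two sides at M06-2X/def2-TZVP//B3LYP-D3(BJ)/def2-SVP in the gas phase.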